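Let us put the reaction on the board and look at what sits around the reacting atoms: `Nc1nc2c(cccc2)n1-c1ccc(Cl)[c:5]c1OC[CH:4]=[CH2:9]>>Nc1nc2c(cccc2)n1-c1ccc([c:5]2[CH2:9][CH:4]COc21)Cl`. C5 is a bare ring carbon. One of its ring neighbours bears the chlorine, and the other bears the oxygen of the allyloxy group. C4 and C9 are the two alkene carbons of that group, and C9 is the terminal methylene. As drawn, C9-C5 forms and C9-C4 turns into a single bond. As drawn, the step is a six-membered ring closure by an aryl radical onto an allyl group.

What would we predict from these structures alone? The forecaster reasoned that an aryl radical is very reactive, and that the new carbon-carbon sigma bond should be much stronger than the pi bond lost. The step should therefore release much energy, so the forming bond would be long at the transition state. The forecaster thought that attack at an unsubstituted terminal carbon should be easy. It reasoned that the short tether would cost something in alignment, and that freezing the allyl rotations would cost some free energy too. The forecaster expected these penalties to add to the intrinsic barrier.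

Now for the geometry. On the alkene side, we note C9-C4 of length 1.32 Å at the reactant end of the path. Turning to the saddle point, the calculation returns C9-C5 at 2.34 Å in the transition state, with a C9-C4 length of 1.34 Å in the transition state. The forecast of 2.27 Å for C9-C5 is 0.07 Å shorter than the calculated value. The two bonds then appear with C9-C5 at 1.51 Å at the product end of the path and C9-C4 measuring 1.48 Å at the product end of the path.

How high is the barrier? Both geometries and energies are those of a neural network potential, OrbMol v2. For the energies, barriers count from the minimum at the start of the path, as gas-phase free energy (low modes after Grimme, 1 atm and 298 K). The computed profile has a 5.2 kcal/mol barrier. The blind forecast of 8.0 kcal/mol for the barrier lies 2.8 kcal/mol over the calculated value. And what is the energy balance of the step? The computation gives a reaction energy of -40.3 kcal/mol, from start to end of the path. The path started from one initial conformer. The potential mimics ωB97M-V in def2-TZVPD.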